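At the saddle point of this step, what do the two changing bonds measure, which partner gives up charge, and how high does the barrier lie? The step is drawn as `C[N:5](C)CC[C@H](n1nncn1)c1ccc(Cl)cc1.C=C[CH2:3][Br:6]>>Clc1ccc([C@H](CC[N+:5](C)([CH2:3]C=C)C)n2ncnn2)cc1.[Br-:6]`. The step is an SN2 attack on an alkyl halide by a tertiary amine. Nitrogen N5 of the substrate carries two methyl groups and a chain of two methylene carbons. That chain joins a stereogenic carbon, which bears a phenyl ring with chlorine in the para position and a five-membered ring of four nitrogens and one carbon, attached through a ring nitrogen. In the allyl bromide, C3 is a methylene carbon bonded to Br6 and to one carbon of the carbon-carbon double bond. Reading across the two sides, one bond forms, N5-C3, and one breaks, C3-Br6. In the product N5 bears four carbon groups and a formal positive charge, and Br6 is a bromide anion.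

What, then, do these bonds measure at the transition state? The computation finds C3-Br6 measuring 1.96 Å at the reactant end of the path and C3-Br6 measuring 2.58 Å at the transition state. On the nitrogen side, the computed structure shows N5-C3 measuring 1.95 Å in the transition structure and N5-C3 measuring 1.52 Å in the path's last minimum. How much bonding does each pair of atoms share there? For this question, GFN2-xTB provided both the charges and the Wiberg bond orders. The saddle point carries an N5-C3 bond order of 0.37 in the transition structure and a C3-Br6 bond order of 0.43. Which partner gives up charge, and which takes it up? Between the two, the substrate has given up charge at the transition state, and the allyl bromide has taken up charge at the transition state.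

Both geometries and energies were obtained with OrbMol v2 (a neural network potential). Now the height: the scale is gas-phase electronic energy, from the partners' complex, save where noted. For this step the calculation yields a barrier that comes to 27.6 kcal/mol. The path was traced from one starting conformer. The potential was trained to match ωB97M-V in def2-TZVPD.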